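`COc1cccc([C:5](=[CH2:9])[CH2:7][O:1][C:3](OC)=[S:2])c1>>COc1cccc([C:5]([CH2:9][S:2][C:3](OC)=[O:1])=[CH2:7])c1`

`CO[C:3]([O:1][CH2:7][C:5](Oc1ccccc1)=[CH2:9])=[S:2]>>CO[C:3](=[O:1])[S:2][CH2:9][C:5](Oc1ccccc1)=[CH2:7]`

The pair shown is made of two reactions of a single class: from left to right as drawn, a [3,3] rearrangement of an O-allylic thiono compound to the S-allylic thiolo compound, drawn as one step each time.

Both reactions involve the same six labelled atoms: O1, C3, S2, C9, C5 and C7. On the left-hand side of each, C3 is a thiocarbonyl carbon, double-bonded to S2 and single-bonded to O1. O1 is attached to the methylene carbon C7, and C7 to C5, which bears the terminal methylene carbon C9 through a double bond. On the right-hand side of each, C3 is a carbonyl carbon, double-bonded to O1 and single-bonded to S2. S2 is attached to the methylene carbon C9, and C9 to C5, which bears the terminal methylene carbon C7 through a double bond. In both members, the right-hand side has the new bond S2-C9, and O1-C7 is gone. C3-O1 rises to a double bond and S2-C3 drops to a single bond. Likewise, C7-C5 rises to a double bond and C5-C9 drops to a single bond. The one group that is changed is the group on C5. The 3-methoxyphenyl member has a 3-methoxyphenyl ring there, joined to C5 through a ring carbon, and the phenoxy member has a phenoxy group, joined to C5 through its oxygen. On both sides of both reactions, this group sits directly on C5, an atom whose bonds to C7 and C9 change; O1, S2 and C3 lie further off.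

The four numbers rest on the structures optimised in the gas phase; the level B3LYP-D3(BJ)/def2-SVP and electronic energy are common to the four reaction energies; a reaction energy is, for both members, the difference between the reactant and the product, each at its lowest located minimum, left-hand side subtracted from right-hand side; two reaction energies within 1.0 kcal/mol of each other are too close to call; otherwise the more negative one is named as the lower.

The reaction energies in the gas phase are -16.5 kcal/mol (the 3-methoxyphenyl member) and -15.0 kcal/mol (the phenoxy member): the 3-methoxyphenyl member is lower in reaction energy by 1.5 kcal/mol.

The 3-methoxyphenyl member has a reaction energy of -15.9 kcal/mol in a conductor-like polarizable continuum model of acetonitrile, the phenoxy member one of -14.3 kcal/mol: the 3-methoxyphenyl member is lower in reaction energy by 1.6 kcal/mol.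

The difference, the phenoxy member's reaction energy less the 3-methoxyphenyl member's, is itself a reaction energy: that of a formal exchange, the phenoxy member's reaction run forwards and the 3-methoxyphenyl member's run backwards.

The 3-methoxyphenyl member's reaction energy shifts by +0.6 kcal/mol between the gas phase and the conductor-like model of acetonitrile; the phenoxy member's shifts by +0.7 kcal/mol; that takes the difference from +1.5 kcal/mol to +1.6 kcal/mol: a change of 0.1 kcal/mol.

The count for this class covers 143 pairs built from 121 reactions: 0.3 kcal/mol is the median size of a difference's change, 0.4 kcal/mol that of a reaction energy's shift; in eight pairs out of ten the change is 0.6 kcal/mol or less; 64 pairs can be ranked in the gas phase, and in the conductor-like model of acetonitrile the ranking is unchanged in 52, reversed in none and lost, as too close, in 12; this pair is part of that count.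

For one more pair from the class, take the difference as it stands in the gas phase and use that value in the conductor-like model of acetonitrile: eight pairs out of ten stay within 0.6 kcal/mol; in 52 of the 64 ranked pairs the lower member stays the same; single reaction energies are shifted more, but less than twice as much: 0.4 kcal/mol against 0.3 kcal/mol in the median; the counts compare one setting with the other and give no verdict on the continuum model.

Held against that rule, this pair's difference changes by 0.1 kcal/mol, within the rule's 0.6 kcal/mol; the 3-methoxyphenyl member stays the lower member, in the gas phase and in the conductor-like model of acetonitrile.

How often such an estimate holds was counted on some computed cases of the class; for further cases it may hold less often.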